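Which bonds must form and which must break in `C[C:8]#[C:9]C.CC[S:3][OH:5]>>CC[S@@:3](/[C:9](C)=[CH:8]/C)=[O:5]`? C8-H5 and C9-S3 form, and O5-H5 breaks. The step drawn here, read from left to right, is a syn addition of a sulfenic acid to an alkyne over five centres, giving the vinyl sulfoxide. On the left stand two molecules: the alkyne, whose triple bond C8-C9 carries a methyl group on each carbon, and the sulfenic acid, in which S3 bears an ethyl group and O5, and O5 bears H5. On the right stands one molecule, the vinyl sulfoxide, in which S3 bears the ethyl group, C9 and O5. The sulfur-oxygen bond, single on the left, is drawn double on the right, and C8-C9 is drawn double. C9 carries S3 and a methyl group; C8 carries the former H5 and a methyl group. Across C8-C9, S3 and H5 are drawn on the same side, as are the two methyl groups. S3 is drawn as a stereocentre with one configuration. Reaction energies are differences between the separate, relaxed molecules of the two sides; the energies are electronic, in the gas phase; one set of geometries, optimised at B3LYP-D3(BJ)/def2-SVP, serves both levels. From B3LYP-D3(BJ)/def2-SVP to B3LYP-D3(BJ)/def2-TZVP this step's reaction energy goes from -22.6 kcal/mol to -28.7 kcal/mol; that is a shift of -6.1 kcal/mol. Within the class, over 339 counted steps, the median shift is -6.0 kcal/mol, with eight of ten between -6.6 kcal/mol and -4.5 kcal/mol; among those counted, this step lies inside that span. With a further step of this class in hand, the estimate of the reaction energy at B3LYP-D3(BJ)/def2-TZVP is the value at B3LYP-D3(BJ)/def2-SVP less 6.0 kcal/mol, allowing 1.5 kcal/mol, that span's farthest reach from its median; the margin tells how well the one level can stand in for the other in this class, not how accurate either is. This step by the rule: -22.6 kcal/mol less 6.0 kcal/mol comes to -28.6 kcal/mol; at B3LYP-D3(BJ)/def2-TZVP the calculation gives -28.7 kcal/mol; the two values lie 0.1 kcal/mol apart, inside the margin; the rule aside, 6.1 kcal/mol separates the value at B3LYP-D3(BJ)/def2-SVP from the value at B3LYP-D3(BJ)/def2-TZVP.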